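Let us name the bonds to be made and broken in `[CH3:6][OH:4].N#Cc1cccc(C[CH:1]=[O:3])c1>>[CH2:6]=[O:4].N#Cc1cccc(C[CH2:1][OH:3])c1`. H6-C1 and H4-O3 form, and H6-C6 and O4-H4 break. Read the labels and you can see where each hydrogen goes: H6 leaves C6 and ends up on C1, while H4 leaves O4 and ends up on O3. What happens to the two carbon-oxygen bonds? C6-O4 rises to a double bond, and C1-O3 drops to a single bond. So `CO` turns into `C=O`, and `N#Cc1cccc(CC=O)c1` turns into `N#Cc1cccc(CCO)c1`. The cyano group on the ring carries none of these labels.

As drawn, from left to right, this step is an uncatalysed transfer of two hydrogens from an alcohol to a carbonyl group.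

Now, what do you want to know about this step? How high is the saddle point between the two sides? What is the reaction energy? And how far does each number differ from one level to another? Keep those questions open for a moment.

The saddle point and the minima on both sides were optimised at B3LYP-D3(BJ)/def2-SVP, the geometry's own level. Every other level you meet today is a single point on those structures: the atoms stay where they are, and only the energy is worked out anew.

The setting, unless another is named: electronic energy, B3LYP-D3(BJ)/def2-SVP, the gas phase, with a barrier measured from the separated molecules.

What does the geometry's own level give? The step has a barrier of 19.6 kcal/mol above the separated molecules, in electronic energy at B3LYP-D3(BJ)/def2-SVP in the gas phase. For the overall change, the calculation finds a reaction energy that comes to 2.7 kcal/mol between the separate, relaxed molecules of the two sides, in electronic energy at B3LYP-D3(BJ)/def2-SVP in the gas phase.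

Keep the basis set, and the step now has a barrier of 25.1 kcal/mol above the separated molecules, in electronic energy at B3LYP/def2-SVP//B3LYP-D3(BJ)/def2-SVP in the gas phase. For the overall change, you get a reaction energy that comes to 3.7 kcal/mol between the separate, relaxed molecules of the two sides, in electronic energy at B3LYP/def2-SVP//B3LYP-D3(BJ)/def2-SVP in the gas phase. How large is the shift in the barrier? From B3LYP-D3(BJ)/def2-SVP to B3LYP/def2-SVP//B3LYP-D3(BJ)/def2-SVP the barrier, counted from the separated molecules, rises by 5.5 kcal/mol; both barriers are in electronic energy in the gas phase.

Next, both parts of the name change, and here the step has a barrier of 28.2 kcal/mol above the separated molecules, in electronic energy at ωB97X-D/6-311+G(d,p)//B3LYP-D3(BJ)/def2-SVP in the gas phase. The overall change comes out as a reaction energy that comes to 2.9 kcal/mol between the separate, relaxed molecules of the two sides, in electronic energy at ωB97X-D/6-311+G(d,p)//B3LYP-D3(BJ)/def2-SVP in the gas phase. And the shift? From B3LYP-D3(BJ)/def2-SVP to ωB97X-D/6-311+G(d,p)//B3LYP-D3(BJ)/def2-SVP the barrier, counted from the separated molecules, rises by 8.6 kcal/mol; both barriers are in electronic energy in the gas phase.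

One name remains. Keep the first part of that last name, change the basis set, and on the same structures the step has a barrier of 28.0 kcal/mol above the separated molecules, in electronic energy at ωB97X-D/def2-TZVP//B3LYP-D3(BJ)/def2-SVP in the gas phase. The overall change comes out as a reaction energy that comes to 3.1 kcal/mol between the separate, relaxed molecules of the two sides, in electronic energy at ωB97X-D/def2-TZVP//B3LYP-D3(BJ)/def2-SVP in the gas phase. What is the shift this time? From B3LYP-D3(BJ)/def2-SVP to ωB97X-D/def2-TZVP//B3LYP-D3(BJ)/def2-SVP the barrier, counted from the separated molecules, rises by 8.4 kcal/mol; both barriers are in electronic energy in the gas phase.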